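`C[C:8]1=[C:3](c2cc(F)cc(F)c2)[CH2:9][CH:6]=[CH:1][CH2:7]1`

Reading the drawing, I look at what sits beside the two ring methylene carbons, C9 and C7, in `C[C:8]1=[C:3](c2cc(F)cc(F)c2)[CH2:9][CH:6]=[CH:1][CH2:7]1>>C[c:8]1[c:3](-c2cc(F)cc(F)c2)[cH:9][cH:6][cH:1][cH:7]1.[H][H]`. The step drawn here, read from left to right, is a loss of dihydrogen from a cyclohexa-1,4-diene to an arene. The reactant is a six-membered carbon ring with C3-C8 and C1-C6 drawn as its two double bonds. C9 lies between C3 and C6, and C7 lies between C8 and C1, which places the two methylene carbons opposite each other across the ring. Each methylene carbon therefore has two alkene neighbours. On the side of C9, the neighbour C3 carries a phenyl ring with a fluorine on both meta positions, and the neighbour C6 carries one hydrogen. On the side of C7, the neighbour C8 carries a methyl group, and the neighbour C1 carries one hydrogen. Each methylene carbon gives up one of its two hydrogens: H9-C9 breaks, C7-H7 breaks, and the new bond H9-H7 forms, which gives the dihydrogen on the right of the arrow. C9 and C7 end as arene carbons with one hydrogen each. The ring bonds C9-C3, C9-C6, C8-C7 and C7-C1, drawn single in the reactant, gain double-bond character. C3-C8 and C1-C6 end as ring bonds of the arene, which carries its methyl and difluorophenyl groups on the neighbouring carbons C8 and C3. The structures are the gas-phase ones throughout, and a solvent model is laid on them in single-point calculations; as its zero a barrier has the reactant at its lowest located minimum; the level is B3LYP-D3(BJ)/def2-SVP throughout, and the kind of energy is electronic. From a conductor-like polarizable continuum model of acetonitrile to the SMD (solvation model based on density) continuum model of acetonitrile this step's barrier goes from 44.8 kcal/mol to 45.1 kcal/mol: the change of model shifts the barrier by +0.3 kcal/mol. Across the 117 steps counted in this class, the same change of model shifts the barrier by +0.3 kcal/mol in the median, and by +0.2 kcal/mol to +0.3 kcal/mol in eight of ten; this step belongs to those counted and lies at the upper edge of that span. Should a further step of the class come up, the barrier in the SMD model of acetonitrile is estimated as the one in the conductor-like model of acetonitrile plus 0.3 kcal/mol; that estimate has a margin of 0.1 kcal/mol, the farthest that the span runs from its median; no error of a continuum model is in that margin, only the spread of the shift. For the step at hand, 44.8 kcal/mol plus 0.3 kcal/mol gives 45.1 kcal/mol, the very value computed in the SMD model of acetonitrile, to the tenth; with nothing added the gap would be 0.3 kcal/mol.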